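`c1csc(/[CH:5]=[CH:6]/[CH:7]=[CH2:3])c1.O=C(C(F)(F)F)[CH:2]=[CH2:4]`

Six atoms make up the ring in which the bonds change, C2, C3, C7, C6, C5 and C4, and the drawn reaction labels them: `c1csc(/[CH:5]=[CH:6]/[CH:7]=[CH2:3])c1.O=C(C(F)(F)F)[CH:2]=[CH2:4]>>O=C(C(F)(F)F)[C@@H:2]1[CH2:3][CH:7]=[CH:6][C@H:5](c2cccs2)[CH2:4]1`. The step drawn here, read from left to right, is a Diels-Alder reaction.

What do the structures say about the bonds? C3 is the methylene end of the chain that carries the thiophene ring on C5. C2 bears the trifluoroacetyl group, and C4 is the methylene end of its double bond. C3-C2 forms and C5-C4 forms. C3-C7, C6-C5 and C2-C4 each drop to a single bond, and C7-C6 rises to a double bond. The saddle point of the path is endo, with the carbonyl of the trifluoroacetyl group s-cis to the C2-C4 double bond.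

How high is the climb to that saddle point, and how far does its height depend on what is counted as energy? A height needs a convention: unless something else is named, an energy here is an electronic energy at ωB97M-V/def2-TZVP on geometries from B3LYP-D3(BJ)/def2-SVP in the gas phase and a barrier is counted from the separated molecules. On that convention the calculation gives a 13.4 kcal/mol barrier at ωB97M-V/def2-TZVP//B3LYP-D3(BJ)/def2-SVP in the gas phase, in electronic energy, above the separated molecules.

What happens once the vibrations of the molecules enter? The next figure is a 15.5 kcal/mol barrier at ωB97M-V/def2-TZVP//B3LYP-D3(BJ)/def2-SVP in the gas phase, in electronic energy with zero-point energy, above the separated molecules. Beside it, going from electronic energy to electronic energy with zero-point energy at B3LYP-D3(BJ)/def2-SVP in the gas phase raises the barrier, counted from the separated molecules, by 2.1 kcal/mol.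

And enthalpy? The enthalpy of activation is the enthalpy of the saddle point minus that of the separated molecules. For this step it comes out as a 14.5 kcal/mol barrier at ωB97M-V/def2-TZVP//B3LYP-D3(BJ)/def2-SVP in the gas phase, in enthalpy, above the separated molecules.

And free energy? The same saddle point now stands at a 29.4 kcal/mol barrier at ωB97M-V/def2-TZVP//B3LYP-D3(BJ)/def2-SVP in the gas phase, in free energy (harmonic, 1 atm), above the separated molecules. Beside that figure, going from electronic energy to free energy (harmonic, 1 atm) at B3LYP-D3(BJ)/def2-SVP in the gas phase raises the barrier, counted from the separated molecules, by 16.0 kcal/mol.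

What does the treatment of the low modes change? The answer for this step is a 30.4 kcal/mol barrier at ωB97M-V/def2-TZVP//B3LYP-D3(BJ)/def2-SVP in the gas phase, in free energy (low modes after Grimme, 1 atm), above the separated molecules.

And the standard state? The two figures for it are a 27.6 kcal/mol barrier at ωB97M-V/def2-TZVP//B3LYP-D3(BJ)/def2-SVP in the gas phase, in free energy (harmonic, 1 M), above the separated molecules and a 28.5 kcal/mol barrier at ωB97M-V/def2-TZVP//B3LYP-D3(BJ)/def2-SVP in the gas phase, in free energy (low modes after Grimme, 1 M), above the separated molecules.

How much depends on the level of theory, with the geometries held as they are? The barrier in electronic energy above the separated molecules in the gas phase, always with the saddle point and the minima on both sides as optimised at B3LYP-D3(BJ)/def2-SVP, comes to 7.6 kcal/mol at B3LYP-D3(BJ)/def2-SVP, 9.4 kcal/mol at M06-2X/6-31G(d), 5.3 kcal/mol at PBE0-D3(BJ)/def2-SVP, 13.2 kcal/mol at ωB97X-D/6-311+G(d,p) and 13.4 kcal/mol at ωB97M-V/def2-TZVP.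

Taking the levels in turn against the one that made the geometries, from B3LYP-D3(BJ)/def2-SVP to M06-2X/6-31G(d)//B3LYP-D3(BJ)/def2-SVP the barrier, counted from the separated molecules, rises by 1.8 kcal/mol; both barriers are in electronic energy in the gas phase. For the next one, from B3LYP-D3(BJ)/def2-SVP to PBE0-D3(BJ)/def2-SVP//B3LYP-D3(BJ)/def2-SVP the barrier, counted from the separated molecules, falls by 2.3 kcal/mol; both barriers are in electronic energy in the gas phase. And for the third, from B3LYP-D3(BJ)/def2-SVP to ωB97X-D/6-311+G(d,p)//B3LYP-D3(BJ)/def2-SVP the barrier, counted from the separated molecules, rises by 5.6 kcal/mol; both barriers are in electronic energy in the gas phase.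

Where does the step lead?

The path ends with a -31.6 kcal/mol reaction energy at B3LYP-D3(BJ)/def2-SVP in the gas phase, in electronic energy, between the minima at the two ends of the path.

The step closes with a -36.7 kcal/mol reaction energy at ωB97M-V/def2-TZVP//B3LYP-D3(BJ)/def2-SVP in the gas phase, in electronic energy, between the minima at the two ends of the path.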